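`CC(=O)c1ccc([C:1](=[O:3])[CH:4]=[C:7]=[O:6])cc1.[CH:8]#[CH:5]>>CC(=O)c1ccc(-[c:1]2[o:3][cH:8][cH:5][c:7](=[O:6])[cH:4]2)cc1`

`C[Si](C)(C)[C:1](=[O:3])[CH:4]=[C:7]=[O:6].[CH:8]#[CH:5]>>C[Si](C)(C)[c:1]1[o:3][cH:8][cH:5][c:7](=[O:6])[cH:4]1`

One class holds both reactions shown: taken from left to right as drawn, either one is a [4+2] cycloaddition of an alpha-oxoketene with an alkyne to a 4H-pyran-4-one.

In the 4-acetylphenyl member and the trimethylsilyl member alike, the left-hand side holds two molecules: acetylene, with the triple bond C8-C5, and an alpha-oxoketene whose chain runs from the carbonyl carbon C1, double-bonded to O3, through C4 to C7, with C4-C7 drawn double and C7 carrying O6. The right-hand side of each member is one molecule containing a six-membered ring of five carbons and one oxygen. Its ring atoms run in the order C1, O3, C8, C5, C7, C4, with O6 outside the ring on C7. Two bonds form, O3-C8 and C7-C5, and they link the two molecules of the left-hand side through both carbons of acetylene. Every pair of atoms bonded on the left-hand side is still bonded on the right-hand side; what is gone is multiple bonding. O3-C1 drops to a single bond, C4-C7 drops to a single bond, C8-C5 drops from a triple to a double bond, and C1-C4 rises to a double bond. The one group changed from member to member is the substituent on C1: a 4-acetylphenyl group, attached through a ring carbon, in the 4-acetylphenyl member, and a trimethylsilyl group, attached through silicon, in the trimethylsilyl member. On the left-hand side it stands directly on C1, an atom whose bonds change, as the carbonyl carbon bearing O3. On the right-hand side it stands on the same atom, now the ring carbon between O3 and C4. The acetyl unit of the 4-acetylphenyl group lies further off, para to the bond to C1 on the benzene ring.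

What is compared throughout is the reaction energy at B3LYP-D3(BJ)/def2-SVP in the gas phase; reactants and products keep the structures optimised at B3LYP-D3(BJ)/def2-SVP, where their harmonic frequencies are computed as well; reaction energies are ranked with their signs, the more negative being the lower, and not ranked at 1.0 kcal/mol or less apart; a reaction energy is, for both members, the difference between the separate, relaxed molecules of the two sides, left-hand side subtracted from right-hand side; each free energy is that of ideal gases at 1 atm and 298.15 K; a product that is one molecule has less free motion than the two reactants had, and only the free energy counts that loss of entropy.

The 4-acetylphenyl member's reaction energy in electronic energy amounts to -64.5 kcal/mol, the trimethylsilyl member's to -68.7 kcal/mol, so that the trimethylsilyl member lies 4.2 kcal/mol lower.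

The 4-acetylphenyl member has a reaction energy of -47.1 kcal/mol in free energy, the trimethylsilyl member one of -50.7 kcal/mol, so that the trimethylsilyl member lies 3.6 kcal/mol lower.

Subtracting the 4-acetylphenyl member's reaction energy from the trimethylsilyl member's gives the energy of a formal exchange: the trimethylsilyl member's reaction forwards, the 4-acetylphenyl member's backwards.

From electronic energy to free energy, +17.4 kcal/mol is the shift of the 4-acetylphenyl member's reaction energy and +18.0 kcal/mol that of the trimethylsilyl member's; the difference was -4.2 kcal/mol and becomes -3.6 kcal/mol: a change of 0.6 kcal/mol.

Within the class (333 counted pairs from 229 reactions), the median shift of a reaction energy is 18.8 kcal/mol in size, the median change of a difference 0.5 kcal/mol; eight in ten differences change by 1.1 kcal/mol or less; 217 pairs can be ranked in electronic energy, and in free energy the ranking is unchanged in 201, reversed in none and lost, as too close, in 16; this pair is part of that count.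

On a further pair from this class, no correction is applied: the difference in electronic energy is taken over in free energy, and eight times out of ten that misses by 1.1 kcal/mol or less; the lower member stays the lower in 201 of 217 pairs that can be ranked; for a single reaction energy the median shift is 18.8 kcal/mol, two times the difference's 0.5 kcal/mol or more; the counts compare one setting with the other and give no verdict on the harmonic treatment.

Carried over unchanged, this pair's difference would be off by 0.6 kcal/mol, within the 1.1 kcal/mol allowed; in electronic energy as in free energy, the lower reaction energy belongs to the trimethylsilyl member.

How often such an estimate holds was counted on some computed cases of the class; for further cases it may hold less often.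

B3LYP-D3(BJ)/def2-SVP puts the electronic reaction energies too low: on the same geometries ωB97M-V/def2-TZVP gives -57.1 kcal/mol for the 4-acetylphenyl member and -62.5 kcal/mol for the trimethylsilyl member.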